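In `CC(=O)[C:8]1([O:3]C)[O:7][CH:4]1O>>CC(=O)[C:8](=[O:7])[CH:4](O)[O:3]C`, C4-O3 has to be made, C4-O7 and C8-O3 have to be broken and C8-O7 has to become a double bond; the question is what barrier this step has and how far that barrier is corrected. The class of this step gathers steps that start from one molecule, drawn from two public data sets and recomputed at one level, in each of which, as here, a carbon-oxygen bond forms, two carbon-oxygen bonds break and a carbon-oxygen single bond becomes a double bond. Of a structure only the changing bonds, and which of them have an atom in common, decide on membership; 10 non-hydrogen atoms is the largest member's size.

The answer starts from the reactant, `C[O:3][C:8]1(C(C)=O)[O:7][CH:4]1O`, an oxirane whose three-membered ring holds C4, O7 and C8. O7 is the ring oxygen, bonded to both ring carbons. C8 is the ring carbon without hydrogen: it bears the acetyl group and the methoxy group, and O3 is the oxygen of that methoxy group. C4, the other ring carbon, bears one hydrogen and a hydroxyl group. The oxygen that has to reach C4 is O3, and it starts on the neighbouring ring carbon. At the saddle point the reacting atoms form a ring of four atoms: O3, C4, O7 and C8. The product, `C[O:3][CH:4](O)[C:8](=[O:7])C(C)=O`, is an open chain with no ring in it. New in it is a ketone at C8, with O7 as its carbonyl oxygen, standing next to the carbonyl of the acetyl group. C4 is now a hemiacetal carbon: it bears the methoxy group through O3, the hydroxyl group and one hydrogen.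

The two barriers are taken from the minimum at the reactant end of the path; one level serves throughout, B3LYP-D3(BJ)/def2-SVP, for geometries and harmonic frequencies too; free energies are for an ideal gas at 1 atm, 298.15 K; in this class one molecule passes through the saddle point. From electronic to Gibbs free energy a barrier adds three changes: zero-point energy, thermal enthalpy, and entropy times minus the temperature. In free energy the barrier of this step reads 25.0 kcal/mol, in electronic energy 27.3 kcal/mol: they differ by the correction, -2.3 kcal/mol. 110 of this class's steps give a median correction of -2.1 kcal/mol; their middle four fifths span -3.4 kcal/mol to -0.9 kcal/mol; the step told here lies inside that range. Taking 2.1 kcal/mol off the electronic barrier of each of these steps gave the one in free energy to within 1.3 kcal/mol in at least four cases in five: the margin to keep. Here: 27.3 kcal/mol less 2.1 kcal/mol leaves 25.2 kcal/mol, against 25.0 kcal/mol computed: 0.2 kcal/mol apart, inside the margin.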